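`CC(=O)C(=O)C[C@H]1O[C@@H]2O[C@@]1(C)C[C@H]1OC(=O)[C:1](=[CH2:8])[C@@H]1[C@@H]2OC(=O)CC(C)C.C1CC[CH:5]CC1`

How far apart do C5 and C8 stand at the transition state?

Let us put the reaction on the board: `CC(=O)C(=O)C[C@H]1O[C@@H]2O[C@@]1(C)C[C@H]1OC(=O)[C:1](=[CH2:8])[C@@H]1[C@@H]2OC(=O)CC(C)C.C1CC[CH:5]CC1>>CC(=O)C(=O)C[C@H]1O[C@@H]2O[C@@]1(C)C[C@H]1OC(=O)[C:1]([CH2:8][CH:5]3CCCCC3)[C@@H]1[C@@H]2OC(=O)CC(C)C`. The change drawn is an attack of a carbon radical at the methylene end of an alkene that bears a carbonyl group.

We read the changes off the drawing. One bond forms, C8-C5, joining the radical carbon of the cyclohexyl ring to the methylene carbon of the substrate. Nothing breaks. C8-C1 is double on the left and falls to a single bond on the right, and in the product C1 carries the unpaired electron.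

What surrounds these atoms? C8 bears two hydrogens. C1 bears the carbonyl carbon of an ester group and a ring carbon with one hydrogen. That ester group lies inside a five-membered ring. The substrate also carries two adjacent ketone groups on a side chain and a second ester group, and neither is bonded to C1 or C8.

Now the alkene bond. In the substrate we have C8-C1 of length 1.32 Å at the path's reactant end. What happens to it once the radical carbon comes close? The geometry has a C8-C5 distance of 2.40 Å at the transition state, alongside C8-C1 at 1.34 Å in the transition structure.

And how high is the barrier? For the energies, gas-phase free energy (298 K and 1 atm, low modes after Grimme) is meant, counted from the complex of both partners. OrbMol v2 (a neural network potential) produced both energies and geometries. Reaching this geometry takes a 5.0 kcal/mol barrier. A single conformer and arrangement of the partners was followed, and a lower one is not ruled out.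

Where does the step finish? On the right-hand side we find C8-C5 of length 1.55 Å at the end of the path, with a C8-C1 separation of 1.48 Å at the path's end. The step comes out with a -26.3 kcal/mol reaction energy, from one end of the path to the other. The potential was trained to match ωB97M-V/def2-TZVPD.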